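Start with the drawing and ask what sits on each reacting atom: `COc1ccc([C:6]#[N+:4][N-:9]C)cc1.OC[C:1]#[CH:8]>>COc1ccc(-[c:6]2[n:4][n:9](C)[c:1](CO)[cH:8]2)cc1`. On the one molecule, C6 carries a methoxyphenyl ring and is triply bonded to N4, which bears a positive formal charge. N4 is joined to N9, which bears a negative formal charge and a methyl group. On the other molecule, C8 is the terminal alkyne carbon with its hydrogen, and C1, triply bonded to C8, carries the hydroxymethyl group. Two new bonds are drawn, C6-C8 and N9-C1. The drawn product has a five-membered ring holding two adjacent nitrogens.

As drawn, from left to right, this step is a 1,3-dipolar cycloaddition of a nitrile imine to an alkyne.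

A sceptic asks next where the structures come from. The saddle point and the minima on both sides were optimised at B3LYP-D3(BJ)/def2-SVP, and every other level is a single point on those geometries. Three things have to be known. How high is the barrier at each level? What energy separates the two ends of the path at each level? And how far does each level stand from the one that supplied the geometries? Read every energy as electronic energy at B3LYP-D3(BJ)/def2-SVP in the gas phase unless the sentence names something else, and every barrier as measured from the complex of the two partners.

The geometry's own level comes in with a barrier of 9.9 kcal/mol in electronic energy above the complex of the two partners at B3LYP-D3(BJ)/def2-SVP in the gas phase. Keeping its functional and taking another basis set yields a barrier of 8.4 kcal/mol in electronic energy above the complex of the two partners at B3LYP-D3(BJ)/6-31G(d)//B3LYP-D3(BJ)/def2-SVP in the gas phase. What does a further level say? The calculation reports a barrier of 10.1 kcal/mol in electronic energy above the complex of the two partners at PBE0-D3(BJ)/def2-TZVP//B3LYP-D3(BJ)/def2-SVP in the gas phase. Another single point returns a barrier of 12.8 kcal/mol in electronic energy above the complex of the two partners at M06-2X/6-311+G(d,p)//B3LYP-D3(BJ)/def2-SVP in the gas phase. The remaining level carries a barrier of 14.0 kcal/mol in electronic energy above the complex of the two partners at ωB97X-D/def2-TZVP//B3LYP-D3(BJ)/def2-SVP in the gas phase.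

The other end of the path deserves the same scrutiny: what separates the two minima? The geometry's own level supplies a reaction energy in electronic energy between the minima at the two ends of the path at B3LYP-D3(BJ)/def2-SVP in the gas phase that comes to -101.6 kcal/mol. Its functional on the other basis set brings a reaction energy in electronic energy between the minima at the two ends of the path at B3LYP-D3(BJ)/6-31G(d)//B3LYP-D3(BJ)/def2-SVP in the gas phase that comes to -101.7 kcal/mol. The next level has a reaction energy in electronic energy between the minima at the two ends of the path at PBE0-D3(BJ)/def2-TZVP//B3LYP-D3(BJ)/def2-SVP in the gas phase that comes to -107.1 kcal/mol. Then comes a reaction energy in electronic energy between the minima at the two ends of the path at M06-2X/6-311+G(d,p)//B3LYP-D3(BJ)/def2-SVP in the gas phase that comes to -102.9 kcal/mol. The remaining level ends the series with a reaction energy in electronic energy between the minima at the two ends of the path at ωB97X-D/def2-TZVP//B3LYP-D3(BJ)/def2-SVP in the gas phase that comes to -104.3 kcal/mol.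

A careful reader still wants each barrier set against the reference, level by level, in that same sequence. With B3LYP-D3(BJ)/def2-SVP as the reference, B3LYP-D3(BJ)/6-31G(d)//B3LYP-D3(BJ)/def2-SVP gives a barrier, counted from the complex of the two partners, that is 1.5 kcal/mol lower, in electronic energy in the gas phase. For the next level, with B3LYP-D3(BJ)/def2-SVP as the reference, PBE0-D3(BJ)/def2-TZVP//B3LYP-D3(BJ)/def2-SVP moves the barrier, counted from the complex of the two partners, by no more than 0.2 kcal/mol, which counts as about the same, in electronic energy in the gas phase. Turning to the one after it, with B3LYP-D3(BJ)/def2-SVP as the reference, M06-2X/6-311+G(d,p)//B3LYP-D3(BJ)/def2-SVP gives a barrier, counted from the complex of the two partners, that is 2.9 kcal/mol higher, in electronic energy in the gas phase. And for the remaining level, with B3LYP-D3(BJ)/def2-SVP as the reference, ωB97X-D/def2-TZVP//B3LYP-D3(BJ)/def2-SVP gives a barrier, counted from the complex of the two partners, that is 4.1 kcal/mol higher, in electronic energy in the gas phase.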